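`c1cc([NH2:2])[cH:10][nH]1>>c1cc([NH3+:2])[c-:10][nH]1` is the first reaction, and `C[C@@:7](N)(C[CH:4]=[O:9])[CH:3]=O>>C[C@@:7]1(N)C[C@H:4]1[O:9][CH:3]=O` is the second.

I begin with the named atoms of the first drawing. N2 is the nitrogen of an amino group. It hangs on a ring carbon and carries two hydrogens. C10 is a ring carbon too. It stands next to the carbon that bears N2, and on its other side it touches the ring nitrogen. H10 is the one hydrogen on C10.

Now the second drawing. C7 is a carbon with four different neighbours: a methyl group, an amino group, a formyl carbon and a methylene carbon. C3 is that formyl carbon, an aldehyde carbon tied straight to C7. C4 is a second aldehyde carbon, bonded to the methylene carbon. O9 is the oxygen double-bonded to C4. The oxygen on C3 has no label. Every labelled atom is now placed.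

Next I read the whole molecules. The first molecule is a pyrrole: a five-membered ring of four carbons and one nitrogen. The ring nitrogen has its own hydrogen. Three ring carbons have one hydrogen each, and the fourth holds the amino group. I count six bonds to hydrogen. Six heavy atoms make up the molecule, and no atom has a formal charge.

What happens? H10 leaves C10 and ends on N2. N2-H10 forms. C10-H10 breaks. Those two bonds are all that change. The ring stays closed. Every bond between heavy atoms stays in place. The product still looks different. N2 now has three hydrogens and a formal plus charge. C10 has no hydrogen left and a formal minus charge. The two charges cancel, and the molecule stays neutral overall. They stand on atoms that share one neighbour, the ring carbon that bears N2. So the product holds something the reactant lacks: a separated pair of charges. The hydrogen has gone from a carbon to a nitrogen, and the count of six stands at the end as well.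

The second molecule is an open chain with eight heavy atoms and no ring. It carries two aldehyde groups, one amino group and one methyl group. Its bonds to hydrogen number nine: three on the methyl, two on the amino nitrogen, two on the methylene and one on each aldehyde carbon.

Here the bonds that change join heavy atoms. C7-C4 forms. C3-O9 forms. C7-C3 breaks. C4-O9 drops to a single bond. The formyl carbon C3 leaves C7 and ends on O9, and C7 takes C4 as a new neighbour. In the transition state the reacting atoms form a ring of four atoms: C7, C4, O9 and C3.

Now I read the product. It holds a three-membered ring of carbons. C7, the methylene carbon and C4 are its corners. C7 keeps its methyl and amino groups. C4 keeps its hydrogen and stays joined to O9. O9 now bridges C4 and C3. C3 keeps its hydrogen and its double bond to the unlabelled oxygen. The end group is therefore a formate ester on the ring. Both aldehyde groups are gone. C4 has become a stereocentre, drawn with a defined configuration. No formal charge appears on either side. Every hydrogen stays on the atom that carried it, and the count of nine stands at the end as well.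

I set the two drawings against each other. Each molecule has an amino group. In the first reaction that group takes part, and its nitrogen picks up a hydrogen. In the second reaction the amino group stands by, unchanged. The first reaction keeps the ring it starts with; the second builds a ring from a chain. The first reaction ends with two formal charges; the second has none at either end. Oxygen appears in the second reaction alone, in two carbonyl groups at the start. The first reaction moves a hydrogen and leaves the bonds between heavy atoms alone; the second moves heavy atoms and leaves every hydrogen where it was.

Side by side, in the first reaction a hydrogen is among the atoms whose bonds form or break, in the second reaction none is; both start from one molecule and end as one; the two are paired because their electronic barriers lie within 5.0 kcal/mol, their heavy atoms within three, they share no molecule and are not of one class.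

Each barrier is counted from the minimum at the reactant end of the path; all stand at ωB97M-V/def2-TZVP on geometries from B3LYP-D3(BJ)/def2-SVP in the gas phase. Zero-point and thermal terms come from a frequency calculation at B3LYP-D3(BJ)/def2-SVP, at 298.15 K.

The first reaction moves one hydrogen; the second rebuilds a carbon chain.

For the first reaction, in kcal/mol: 73.9 in electronic energy, 71.1 with zero-point energy, 70.7 as an enthalpy, 71.4 as a free energy (harmonic, 1 atm), 71.4 as a free energy (low modes after Grimme, 1 M).

The second reaction's barrier in kcal/mol: electronic energy 72.7; with zero-point energy 71.9; enthalpy 71.3; free energy (harmonic, 1 atm) 72.7; free energy (low modes after Grimme, 1 M) 72.7.

Each drawing has one molecule on the left of its arrow and one on the right.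

A move of the standard state from 1 atm to 1 M changes neither free-energy barrier: one species goes in and one saddle point comes out in each reaction. The low modes' treatment after Grimme moves the first reaction's barrier by 0.0 and the second's by 0.0 kcal/mol in the last step, apart from the standard state.

The first reaction's barrier is the higher by 1.2 kcal/mol in electronic energy and the lower by 1.3 kcal/mol in free energy (low modes after Grimme, 1 M): the two have changed places. Zero-point energy changes the first reaction's barrier less the second's by -2.0, the step to enthalpy by +0.2, the step to free energy by -0.7 and the last step by 0.0 kcal/mol: -2.5 kcal/mol in all, from +1.2 kcal/mol in electronic energy to -1.3 kcal/mol in free energy (low modes after Grimme, 1 M); a plus raises the first reaction's barrier against the second's. The largest of the four parts is that of zero-point energy; in 74 of every 100 pairs of this kind (a hydrogen at the changing bonds in one reaction alone; both from one molecule to one) drawn as this one is, computed alike, in which one step leads at all, the same step leads. With zero-point energy the first reaction's barrier changes by -2.8 and the second reaction's by -0.8 kcal/mol: the lower step, by 2.0 kcal/mol, is the first reaction's.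

C10-H10 stands on the ring of the reactant, on the carbon between the ring nitrogen and the carbon that bears the amino group.

The first reaction has six modes above 2,500 cm-1 in the reactant and five at the saddle point; the second has nine and nine; in both the first count equals the number of bonds to hydrogen atoms; C10-H10, the one bond to hydrogen that breaks in the first reaction, stands beside one such mode that is missing at its saddle point; the second reaction has no bond to hydrogen that breaks and keeps every such mode.

Stretches of the bonds to hydrogen on one side, everything else on the other: the first reaction's zero-point step has -5.2 from the modes above 2,500 cm-1 and +2.4 kcal/mol from all other modes together, the second's +0.7 and -1.5 kcal/mol: the part of the modes above 2,500 cm-1 is the lower in the first reaction, by 5.9 kcal/mol.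

The hydrogen that moves in the first reaction marks out my own pair: the zero-point step is the lower where a hydrogen is among the atoms whose bonds form or break, as in 79 of 100 pairs of this kind; here every pair of the kind is counted, whichever step leads, and only the two zero-point steps are compared.

The modes above 2,500 cm-1 are the stretches of the bonds to hydrogen; in the first reaction the hydrogen whose bond breaks has no such stretch at the saddle point, and that stretch's zero-point energy comes off the barrier; the modes above 2,500 cm-1 put 5.9 kcal/mol between the two zero-point steps, and all other modes together take back 3.9 kcal/mol of it.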